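Which bonds have to be made and broken when this sulfoxide comes apart, `C[S@@:4](=[O:1])[C@:9]1(c2c(F)c(F)c(F)c(F)c2F)CC[CH2:7]1>>C[S:4][OH:1].Fc1c(F)c(F)c([C:9]2=[CH:7]CC2)c(F)c1F`?

One bond forms and two break: H7-O1 forms, while H7-C7 and C9-S4 break. The step drawn here, read from left to right, is a sulfoxide syn elimination.

Let us take the reactant atom by atom. It is a sulfoxide: S4 carries a methyl group, O1 and C9. Besides S4, C9 carries a pentafluorophenyl group and two ring carbons, one of them C7. The ring in question is a cyclobutane. C7 is a methylene carbon, and H7 is one of its two hydrogens. Walk along the bonds of the reactant and you get from O1 to S4, from S4 to C9, from C9 to C7 and from C7 to H7, which places the oxygen and the departing hydrogen at the two ends of one connected chain of atoms.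

H7 passes from C7 to O1, and S4 leaves C9 with O1 still attached. The sulfur-oxygen bond, drawn double in the reactant, is drawn single in the product that holds it, a small molecule with the methyl group on S4, S4 on O1 and the former H7 on O1. C7-C9 rises to a double bond. The other product is a cyclobutene with the pentafluorophenyl group on C9 and one hydrogen on C7. S4 is drawn as a stereocentre in the reactant, and is not one in the products.

All barriers rest on electronic energies from B3LYP-D3(BJ)/def2-SVP; as its zero a barrier has the reactant at its lowest located minimum; nothing was optimised in a solvent model: the gas-phase geometries are kept, and the energy in such a model is computed on them as they are. This step's barrier is 23.5 kcal/mol in the gas phase and 24.5 kcal/mol in a conductor-like polarizable continuum model of toluene; that makes a shift of +1.0 kcal/mol. In the class as counted, 106 steps, the median of the shifts is +1.1 kcal/mol, and +0.4 kcal/mol to +1.6 kcal/mol is the span of eight in ten; this step, itself counted, lies within that span. Should a further step of the class come up, the barrier in the gas phase plus 1.1 kcal/mol serves as the estimate of the one in the conductor-like model of toluene, the margin being 0.7 kcal/mol, the farthest that the span runs from its median; the margin speaks of the shift alone and leaves open whether the continuum model is right; at 0.7 kcal/mol the margin is over half of the median's 1.1 kcal/mol: the rule says which way the barrier shifts rather than how far. On the present step 23.5 kcal/mol plus 1.1 kcal/mol comes out at 24.6 kcal/mol, and the calculation in the conductor-like model of toluene has 24.5 kcal/mol, and that leaves 0.1 kcal/mol, inside the margin; with nothing added the gap would be 1.0 kcal/mol. With the geometries unchanged, a better level, ωB97M-V/def2-TZVP, gives this step a gas-phase barrier of 38.0 kcal/mol.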